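`C[NH:9][C:6]#N.C/[CH:8]=[CH:2]\N`

We draw the ring in which everything happens: N9, C6, C8 and C2, the four reacting atoms that make up the ring at the saddle point. On one side stands `C[NH:9][C:6]#N`, where N9 carries a methyl group and a hydrogen and is bonded to the cyano carbon C6. On the other side stands `C/[CH:8]=[CH:2]\N`, whose C2 bears the amino group and whose C8 bears a methyl group. The product is `C[CH:8]([C:6]#N)[CH:2](N)[NH:9]C`.

We read off the changes. N9-C6 breaks. C6-C8 forms, and the cyano group ends up on C8. N9-C2 forms, and the methylamino group ends up on C2 beside the amino group. C2-C8 drops to a single bond. So the alkene takes up both fragments of the cyanamide across its two carbons, in the same step.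

The saddle point and the minima on both sides of it are optimised at B3LYP-D3(BJ)/def2-SVP; at the other levels we only evaluate energies on those structures. Before any energy goes on the board we fix our convention: unless something else is named, an energy here is an electronic energy at B3LYP-D3(BJ)/def2-SVP in the gas phase, and a barrier is counted from the separated molecules.

What does leaving the geometry's own level do to this barrier, and by how much? There are two shifts to write down. For the one, in electronic energy in the gas phase, the change from B3LYP-D3(BJ)/def2-SVP to M06-2X/def2-TZVP//B3LYP-D3(BJ)/def2-SVP raises the barrier, counted from the separated molecules, by 7.2 kcal/mol. For the other, in electronic energy in the gas phase, the change from B3LYP-D3(BJ)/def2-SVP to ωB97M-V/def2-TZVP//B3LYP-D3(BJ)/def2-SVP raises the barrier, counted from the separated molecules, by 5.2 kcal/mol.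

How high is the barrier itself at each level? We write the values on the board: keeping the structures of the saddle point and of the minima on both sides as B3LYP-D3(BJ)/def2-SVP gave them, the barrier in electronic energy above the separated molecules in the gas phase is 36.6 kcal/mol at B3LYP-D3(BJ)/def2-SVP, 43.9 kcal/mol at M06-2X/def2-TZVP and 41.8 kcal/mol at ωB97M-V/def2-TZVP.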